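I start with the drawing. `Fc1cc(F)cc([CH2:9][OH:7])c1.C[N:8]=[CH2:5]>>Fc1cc(F)cc([CH:9]=[O:7])c1.C[NH:8][CH3:5]`. C9 bears O7, H9 and a 3,5-difluorophenyl ring. O7 bears H7. The other molecule is `[CH2:5]=[N:8]C`, with N8 doubly bonded to C5 and a methyl group on N8. Now the second reaction. Its alcohol is `[OH:7][CH2:9]C(F)F`. Here C9 bears a difluoromethyl group where the ring stood. That is the one change, and it sits directly on a reacting atom, C9. In the ring the two fluorines stand at the meta positions. In the difluoromethyl group both stand on the carbon bound to C9.

What must happen? I read it off the two sides. H9 moves from C9 to C5, and H7 moves from O7 to N8. H9-C5 and H7-N8 form. H9-C9 and O7-H7 break. C9-O7 rises to a double bond, and C5-N8 drops to a single bond.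

The forecaster reasoned that C9 would turn electron-poor as H9 left as a hydride. It thought an aryl ring would handle that charge through conjugation. The forecaster argued that meta fluorines would blunt this benefit somewhat. A difluoromethyl group should pull hard on C9 with nothing to offset it. The forecaster reasoned that this pull would also burden the forming aldehyde. The forecaster expected the 3,5-difluorophenyl member to have the lower barrier, and it guessed the gap from the contrast between a conjugating ring and a fluorinated carbon at the reacting centre.

Here the level is ωB97M-V/def2-TZVP//B3LYP-D3(BJ)/def2-SVP in the gas phase, energies are told in electronic energy and a barrier is measured from the separated molecules, save where something else is named. The blind forecast that the 3,5-difluorophenyl member would have the lower barrier holds: the barrier in electronic energy above the separated molecules at ωB97M-V/def2-TZVP//B3LYP-D3(BJ)/def2-SVP in the gas phase for the 3,5-difluorophenyl member, 26.2 kcal/mol, is lower than that for the difluoromethyl member, 28.4 kcal/mol. The size of the gap: the blind forecast of 4.0 kcal/mol for the gap by which the 3,5-difluorophenyl member would lie below the other, both barriers taken in electronic energy above the separated molecules at ωB97M-V/def2-TZVP//B3LYP-D3(BJ)/def2-SVP in the gas phase, came out 1.8 kcal/mol too large, which counts as a hit. I fix the difference itself: the barrier in electronic energy above the separated molecules at ωB97M-V/def2-TZVP//B3LYP-D3(BJ)/def2-SVP in the gas phase of the difluoromethyl member lies 2.2 kcal/mol above that of the 3,5-difluorophenyl member.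

Now I look inside the transition states. Bond orders are Wiberg bond orders in the IAO basis, at B3LYP-D3(BJ)/def2-SVP. The transition state is central in both members.

The change stands on C9. I ask about H9-C9 next, and about H9-C5 with it. The two members are about the same in the share of its change in bond order that H9-C5 has made, the share of its change in bond order that H9-C9 has made and the synchronicity, all at the transition state.

That leaves the other hydrogen, H7. I take O7-H7 now: the share of its change in bond order that O7-H7 has made at the transition state of the difluoromethyl member, 72%, is larger than that at the transition state of the 3,5-difluorophenyl member, 61%. At the nitrogen end, the share of its change in bond order that H7-N8 has made at the transition state of the difluoromethyl member, 69%, is larger than that at the transition state of the 3,5-difluorophenyl member, 59%.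

I check each member on its own. At the transition state of the 3,5-difluorophenyl member, O7-H7 and H7-N8 are about equally far along, and H7-N8 is further along than H9-C9 at the transition state of the 3,5-difluorophenyl member. The difluoromethyl member gets this check too. At the transition state of the difluoromethyl member, O7-H7 and H7-N8 are about equally far along, and H7-N8 is further along than H9-C5 at the transition state of the difluoromethyl member.

I step back to the whole set of bonds. The four forming and breaking bonds have made 47% of their change in bond order on average at the transition state of the 3,5-difluorophenyl member. In the other reaction, the four forming and breaking bonds have made 52% of their change in bond order on average at the transition state of the difluoromethyl member.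

Where does each step end? The reaction energy in electronic energy between the separate, relaxed molecules of the two sides at ωB97M-V/def2-TZVP//B3LYP-D3(BJ)/def2-SVP in the gas phase for the 3,5-difluorophenyl member, -8.7 kcal/mol, is lower than that for the difluoromethyl member, 1.0 kcal/mol.

Does the share of H7-N8 go along with the barrier here?

In this pair the lower barrier in electronic energy above the separated molecules at ωB97M-V/def2-TZVP//B3LYP-D3(BJ)/def2-SVP in the gas phase goes with the smaller share of its change in bond order that H7-N8 has made at the transition state.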